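Notes to self, on what "the barrier" means for this one saddle point.

Five atoms make up the ring in which the bonds change, and the labels in `C=C/[CH:6]=[N+:3](/C)[O-:4].CC/[CH:7]=[CH:2]/C=O>>C=C[C@H:6]1[N:3](C)[O:4][C@H:2](C=O)[C@H:7]1CC` name them: C6, N3 and O4 on one partner, C7 and C2 on the other. N3 carries the formal plus charge and O4 the formal minus charge. C6 bears the vinyl group and N3 a methyl group. On the other partner, C7 bears an ethyl group and C2 the formyl group. Two bonds form, C6-C7 and O4-C2, and these close the ring. C6-N3 drops to a single bond, and C7-C2 drops to a single bond. The step drawn here, read from left to right, is a 1,3-dipolar cycloaddition of a nitrone to an alkene. The transition state treated here is endo, with the formyl group s-cis to the reacting C7-C2 double bond.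

Open questions for this one structure: how high is the barrier, what happens to that number when the kind of energy changes, and from where should it be counted?

Convention for these notes: the level is ωB97M-V/def2-TZVP//B3LYP-D3(BJ)/def2-SVP in the gas phase, the energies are given in electronic energy and a barrier is counted from the separated molecules, unless something else is named. On that convention, the calculation gives a 14.9 kcal/mol barrier at ωB97M-V/def2-TZVP//B3LYP-D3(BJ)/def2-SVP in the gas phase, in electronic energy, above the separated molecules.

Now walk through the kinds of energy, keeping the zero fixed. Zero-point energy comes in next, with a 16.3 kcal/mol barrier at ωB97M-V/def2-TZVP//B3LYP-D3(BJ)/def2-SVP in the gas phase, in electronic energy with zero-point energy, above the separated molecules. The enthalpy of activation is the difference in enthalpy between the transition state and the reactants. For this step, the entry is a 15.7 kcal/mol barrier at ωB97M-V/def2-TZVP//B3LYP-D3(BJ)/def2-SVP in the gas phase, in enthalpy, above the separated molecules. Free energy is the next kind, and here the saddle point has a 29.5 kcal/mol barrier at ωB97M-V/def2-TZVP//B3LYP-D3(BJ)/def2-SVP in the gas phase, in free energy (harmonic, 1 atm), above the separated molecules. What about the treatment of low modes? The computed entry is a 30.1 kcal/mol barrier at ωB97M-V/def2-TZVP//B3LYP-D3(BJ)/def2-SVP in the gas phase, in free energy (low modes after Grimme, 1 atm), above the separated molecules. Last comes the standard state, with a 27.6 kcal/mol barrier at ωB97M-V/def2-TZVP//B3LYP-D3(BJ)/def2-SVP in the gas phase, in free energy (harmonic, 1 M), above the separated molecules. With both settings changed, the step has a 28.2 kcal/mol barrier at ωB97M-V/def2-TZVP//B3LYP-D3(BJ)/def2-SVP in the gas phase, in free energy (low modes after Grimme, 1 M), above the separated molecules.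

Now the zero itself. The two partners also form a complex, and that gives a second starting point for the count. From there, the saddle point has a 21.5 kcal/mol barrier at ωB97M-V/def2-TZVP//B3LYP-D3(BJ)/def2-SVP in the gas phase, in electronic energy, above the complex of the two partners. The free-energy entry from the complex is a 23.2 kcal/mol barrier at ωB97M-V/def2-TZVP//B3LYP-D3(BJ)/def2-SVP in the gas phase, in free energy (low modes after Grimme, 1 M), above the complex of the two partners.

How far apart do the two zeros lie? Counted from the complex of the two partners the barrier in electronic energy at B3LYP-D3(BJ)/def2-SVP in the gas phase is 9.7 kcal/mol higher than counted from the separated molecules. Keep basis-set superposition in mind: with a double-zeta basis, partners that sit close use each other's basis functions, so the complex and the saddle point both come out a few kcal/mol too low relative to the separated molecules.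

Where does the step lead? It ends at the closed ring `C=C[C@@H:6]1[C@H:7](CC)[C@@H:2](C=O)[O:4][N:3]1C`, with the vinyl group on C6, the ethyl group on C7 and the formyl group on C2.

The step has a -6.7 kcal/mol reaction energy at B3LYP-D3(BJ)/def2-SVP in the gas phase, in electronic energy, between the minima at the two ends of the path.

It also has a -16.9 kcal/mol reaction energy at ωB97M-V/def2-TZVP//B3LYP-D3(BJ)/def2-SVP in the gas phase, in electronic energy, between the minima at the two ends of the path.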